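Notes to self on one cycloaddition, `C1CC1/[CH:4]=[CH:5]/[CH:8]=[CH2:1].O=C/[CH:2]=[CH:7]/Cl>>O=C[C@H:2]1[C@@H:4](C2CC2)[CH:5]=[CH:8][CH2:1][C@@H:7]1Cl`. Start with what sits where. The diene `C1CC1/[CH:4]=[CH:5]/[CH:8]=[CH2:1]` carries a cyclopropyl ring on C4, and its other end, C1, is a plain methylene end. In the dienophile `O=C/[CH:2]=[CH:7]/Cl` the aldehyde group sits on C2 and the chlorine on C7, on opposite sides of the double bond. Two bonds form, C1-C7 and C4-C2, so a cyclohexene ring closes. Going by the drawn structures, C1-C8, C5-C4 and C7-C2 each drop to a single bond, while C8-C5 rises to a double bond. The reacting atoms form a ring of six atoms at the transition state, which is the endo one, with the aldehyde's carbonyl group s-cis to the C7-C2 double bond. The product is `O=C[C@H]1[C@@H](C2CC2)C=CC[C@@H]1Cl`, with the aldehyde group, the cyclopropyl ring and the chlorine on three neighbouring ring carbons.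

What would one say about the energies from the structures alone? The forecaster reasoned that the carbonyl group pulls the acceptor orbital of the dienophile down strongly. It reasoned that the cyclopropyl group pushes the donor orbital of the diene up, so the barrier should come out below that of an unsubstituted pair. The forecaster thought that the chlorine and the closeness of the aldehyde group to the cyclopropyl end would cost something in return. For the reaction energy, the forecaster argued that trading two pi bonds for two sigma bonds should release a lot of energy, and it expected the substituents to change this only slightly.

Now the convention for everything below: unless something else is named, an energy here is an electronic energy at ωB97M-V/def2-TZVP on geometries from B3LYP-D3(BJ)/def2-SVP in the gas phase, and a barrier is counted from the separated molecules. For this saddle point the calculation gives a 15.7 kcal/mol barrier in electronic energy above the separated molecules at ωB97M-V/def2-TZVP//B3LYP-D3(BJ)/def2-SVP in the gas phase. On the height of the climb, the blind forecast of 18.0 kcal/mol for the barrier in electronic energy above the separated molecules at ωB97M-V/def2-TZVP//B3LYP-D3(BJ)/def2-SVP in the gas phase lies 2.3 kcal/mol over the calculated value. The product side ends at a reaction energy in electronic energy between the separate, relaxed molecules of the two sides at ωB97M-V/def2-TZVP//B3LYP-D3(BJ)/def2-SVP in the gas phase that comes to -44.4 kcal/mol. The blind forecast of -34.0 kcal/mol for the reaction energy in electronic energy between the separate, relaxed molecules of the two sides at ωB97M-V/def2-TZVP//B3LYP-D3(BJ)/def2-SVP in the gas phase lies 10.4 kcal/mol over the calculated value.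

Same saddle point, other levels, which is the point I want to remember: keeping the structures of the saddle point and of the minima on both sides as B3LYP-D3(BJ)/def2-SVP gave them, the barrier in electronic energy above the separated molecules in the gas phase is 8.7 kcal/mol at B3LYP-D3(BJ)/def2-SVP, 19.7 kcal/mol at B3LYP/6-31G(d), 13.2 kcal/mol at B3LYP-D3(BJ)/def2-TZVP, 11.1 kcal/mol at M06-2X/6-31G(d) and 15.7 kcal/mol at ωB97M-V/def2-TZVP. Taking the geometry's own level as the reference, in electronic energy in the gas phase, the change from B3LYP-D3(BJ)/def2-SVP to B3LYP-D3(BJ)/def2-TZVP//B3LYP-D3(BJ)/def2-SVP raises the barrier, counted from the separated molecules, by 4.5 kcal/mol. With the other functional, in electronic energy in the gas phase, the change from B3LYP-D3(BJ)/def2-SVP to M06-2X/6-31G(d)//B3LYP-D3(BJ)/def2-SVP raises the barrier, counted from the separated molecules, by 2.5 kcal/mol. And for the third one, in electronic energy in the gas phase, the change from B3LYP-D3(BJ)/def2-SVP to B3LYP/6-31G(d)//B3LYP-D3(BJ)/def2-SVP raises the barrier, counted from the separated molecules, by 11.1 kcal/mol.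

The medium comes at the end. For toluene, going from the gas phase to a conductor-like polarizable continuum model of toluene at B3LYP-D3(BJ)/def2-SVP, in electronic energy, moves the barrier, counted from the separated molecules, by 0.2 kcal/mol, which counts as about the same, and going from the gas phase to the SMD (solvation model based on density) continuum model of toluene at B3LYP-D3(BJ)/def2-SVP, in electronic energy, moves the barrier, counted from the separated molecules, by 0.7 kcal/mol, which counts as about the same. For acetonitrile, going from the gas phase to a conductor-like polarizable continuum model of acetonitrile at B3LYP-D3(BJ)/def2-SVP, in electronic energy, moves the barrier, counted from the separated molecules, by 0.4 kcal/mol, which counts as about the same, and going from the gas phase to the SMD (solvation model based on density) continuum model of acetonitrile at B3LYP-D3(BJ)/def2-SVP, in electronic energy, moves the barrier, counted from the separated molecules, by 0.6 kcal/mol, which counts as about the same.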